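Two drawings go on the board, `C[C-:8](C[CH3:3])/[NH+:13]=[CH:1]\N>>C[C:8]1([NH:13][CH2:1]N)C[CH2:3]1` and `[H]/[N:7]=[N:12]\[CH:10]=[CH:6]\N>>N[CH:6]1[NH:7][N:12]=[CH:10]1`. We call them the first reaction and the second reaction, in that order, and we take them one at a time.

We start with the left side of the first reaction and walk along it slowly. Five heavy atoms in a row carry the story: C3, an unlabelled methylene carbon, C8, N13 and C1. C3 is the methyl end of an ethyl group and holds three hydrogens, one of them named H3. That ethyl group hangs from C8, which also bears a plain methyl group and is joined to N13. C8 carries a formal negative charge and N13 a formal positive charge, on neighbouring atoms, and the molecule as a whole is neutral. N13 holds one hydrogen and a double bond to C1. C1 holds one hydrogen and an amino group.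

On the right side, C8 sits in a three-membered ring with the methylene carbon and C3. C8-C3 is the new bond that closes this ring. The former H3 stands on C1 now: C3-H3 breaks and C1-H3 forms. Two bonds form in the drawing, then, and one breaks. C3 is left with two hydrogens as a ring methylene, and C1 has two hydrogens beside its amino group. The double bond to N13 is gone from the drawing, and N13 is an amine nitrogen with one hydrogen, a single bond to the ring carbon C8 and a single bond to C1. Both formal charges are gone too. The methyl group on C8 and the amino group on C1 stand unchanged. What is new at the end is a cyclopropane ring carrying a methyl group and a nitrogen on one and the same carbon, and a carbon, C1, with two nitrogens on it. H3 has crossed from one end of our row of five heavy atoms to the other. What does the calculation have to say about the way from the left side to the right side?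

The level is ωB97M-V/def2-TZVP on geometries from B3LYP-D3(BJ)/def2-SVP in the gas phase throughout; each barrier is counted from the minimum at the reactant end of the path. A frequency calculation at B3LYP-D3(BJ)/def2-SVP gives the zero-point and thermal terms; the temperature is 298.15 K. The first reaction's barrier in kcal/mol: electronic energy 32.8; with zero-point energy 30.1; enthalpy 29.4; free energy (harmonic, 1 atm) 31.4; free energy (low modes after Grimme, 1 M) 31.1.

We turn to the second reaction and read its left side the same way. Again five heavy atoms stand in a row: N7, N12, C10, C6 and the nitrogen of an amino group. N7 holds one hydrogen and a double bond to N12. N12 holds no hydrogen and is joined by a single bond to C10. C10 and C6 share a double bond, and each of them holds one hydrogen. C6 also bears the amino group. Read from N7 to C6, the chain has a double bond at each end and a single bond in the middle, and no atom in it carries a formal charge.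

On the right side, the two ends of that chain are joined: C6-N7 forms and closes a four-membered ring of C6, N7, N12 and C10. C10-C6 drops to a single bond. N12-N7 drops to a single bond. C10-N12 rises to a double bond. One bond forms in the drawing, none breaks, and three bonds change their order, with the double bonds gone from the two ends of the chain and one double bond now in its middle. Every hydrogen stays on the atom that carried it, N7, C10 and C6 keep one each, and the amino group stays on C6, outside the ring. What is new at the end is the ring itself, with its two nitrogens side by side and its one double bond between C10 and N12. And the way from the open chain to the ring?

From electronic energy to free energy, the second reaction's barrier in kcal/mol reads 33.2 (electronic energy), 32.7 (zero-point energy added), 32.2 (enthalpy), 33.1 (free energy, harmonic, 1 atm), 33.1 (free energy, low modes after Grimme, 1 M).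

Each drawing has a single structure on the left of its arrow and a single structure on the right. From 1 atm to 1 M neither free-energy barrier moves: in each reaction one species becomes one saddle point. What is left of the last step once the standard state is set aside, -0.3 in the first reaction and 0.0 kcal/mol in the second, is the low modes' treatment after Grimme.

Now we hold the two drawings next to each other. Each of them closes a small ring, and each keeps an amino group unchanged through the whole drawing. The first reaction has seven heavy atoms and the second reaction five. The first reaction builds a three-membered ring of carbon atoms alone, and the second reaction a four-membered ring in which two of the atoms are nitrogen. The amino group of the first reaction stands on a carbon outside the new ring, and that of the second reaction on a ring carbon. The first reaction starts with two formal charges and ends with none, and the second reaction has none on either side. The first reaction moves a hydrogen from one carbon to another, and the second reaction shifts double bonds and moves no hydrogen at all. At the changing bonds of the two drawings, we find that one or more of the bonds that form or break in the first reaction end at a hydrogen atom, in the second reaction none does; both start from one molecule and end as one; the two are paired because their electronic barriers lie within 5.0 kcal/mol, their heavy atoms within three, they share no molecule and are not of one class. The two barriers, within 1.0 kcal/mol of each other in electronic energy, lie 2.0 kcal/mol apart in free energy (low modes after Grimme, 1 M), the second reaction's the higher. Zero-point energy gives -2.2, the step to enthalpy -0.2, the step to free energy +1.1 and the last step -0.3 kcal/mol to the first reaction's barrier less the second's: in sum -1.6 kcal/mol, from -0.4 kcal/mol in electronic energy to -2.0 kcal/mol in free energy (low modes after Grimme, 1 M); a plus raises the first reaction's barrier against the second's. The largest of the four parts is that of zero-point energy; that step leads in 74 of every 100 pairs of this kind (a hydrogen at the changing bonds in one reaction alone; both from one molecule to one) drawn as this one is, computed alike, in which one step leads at all; what zero-point energy gives, the step to free energy takes back in part. Adding zero-point energy moves the first reaction's barrier by -2.7 and the second reaction's by -0.5 kcal/mol: the first reaction's step is the lower by 2.2 kcal/mol.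

C3-H3 sits on the methyl end of the ethyl group that hangs from C8. The first reaction has twelve modes above 2,500 cm-1 in the reactant and eleven at the saddle point; the second has five and five; in both the first count equals the number of bonds to hydrogen atoms; the first reaction has one such mode fewer at its saddle point and one bond to hydrogen that breaks, C3-H3; the second reaction has none fewer and none that breaks. We sort the stretches of the bonds to hydrogen in both drawings from everything else, and the calculation has it that the first reaction's zero-point step has -4.1 from the modes above 2,500 cm-1 and +1.4 kcal/mol from all other modes together, the second's +0.6 and -1.1 kcal/mol: the part of the modes above 2,500 cm-1 is the lower in the first reaction, by 4.7 kcal/mol. Our pair has a migrating hydrogen in one drawing and heavy atoms alone at the changing bonds of the other: the zero-point step is the lower where a hydrogen is among the atoms whose bonds form or break, as in 79 of 100 pairs of this kind; here every pair of the kind is counted, whichever step leads, and only the two zero-point steps are compared. In the first reaction one stretch of a bond to hydrogen, a mode above 2,500 cm-1, is there in the reactant and not at the saddle point: that of the bond that breaks; its zero-point energy comes off the barrier; of the 4.7 kcal/mol that the modes above 2,500 cm-1 put between the two zero-point steps, all other modes together take back 2.5 kcal/mol.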